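The bonds to be made and broken are named by the atom labels of `[N-:7]=[N+:6]=[O:1].CC(C)[C:8](C)=[CH2:9]>>CC(C)[C@@:8]1(C)[N:7]=[N:6][O:1][CH2:9]1`. As drawn, from left to right, this step is a 1,3-dipolar cycloaddition of nitrous oxide to an alkene. On the left, `[N-:7]=[N+:6]=[O:1]` is an open chain of three atoms, N7, N6 and O1, with a formal negative charge on N7 and a formal positive charge on N6. Beside it, `CC(C)[C:8](C)=[CH2:9]` has a methylene end, C9, double-bonded to C8, and C8 bears a methyl group and an isopropyl group. Two bonds form: O1-C9 joins the oxygen end of the chain to the methylene end, and N7-C8 joins the negatively charged nitrogen to the carbon that bears the two groups. No pair of bonded atoms comes apart; C9-C8 drops to a single bond, and O1-N6 drops to a single bond. On the right stands one molecule, `CC(C)[C@@:8]1(C)[N:7]=[N:6][O:1][CH2:9]1`, a five-membered ring of C8, N7, N6, O1 and C9 without formal charges. C8 is a stereocentre as drawn. The two levels differ in how the energy is computed, not in the structures: the geometries are those of B3LYP-D3(BJ)/def2-SVP; reaction energies are differences between the separate, relaxed molecules of the two sides; the comparison is of electronic energies in the gas phase. For this step the calculation gives a reaction energy of -8.4 kcal/mol at B3LYP-D3(BJ)/def2-SVP and of -4.4 kcal/mol at B3LYP-D3(BJ)/def2-TZVP; the shift is +4.0 kcal/mol. Over 284 counted steps of this class, the same change of level shifts the reaction energy by +4.0 kcal/mol in the median, by +3.4 kcal/mol to +4.7 kcal/mol in eight of ten; this step, one of those counted, lies inside that span. On a further step of the class, the estimate of the reaction energy at B3LYP-D3(BJ)/def2-TZVP is the value at B3LYP-D3(BJ)/def2-SVP plus 4.0 kcal/mol, with a margin of 0.7 kcal/mol, that span's farthest reach from its median; it is the shift's spread that the margin measures: how near either level comes to the true value is another matter. On this step -8.4 kcal/mol plus 4.0 kcal/mol gives -4.4 kcal/mol, which is the value computed at B3LYP-D3(BJ)/def2-TZVP to the tenth; the rule aside, 4.0 kcal/mol separates the value at B3LYP-D3(BJ)/def2-SVP from the value at B3LYP-D3(BJ)/def2-TZVP.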